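Student: In `[n:8]1nc(ccc1)N1CCN(Cc2nc3c([nH]2)cccc3)CC1.c1cc(F)ccc1[CH2:9][Br:6]>>[nH]1c(CN2CCN(CC2)c2n[n+:8](ccc2)[CH2:9]c2ccc(cc2)F)nc2c1cccc2.[Br-:6]`, which bonds change, and how high is the barrier for that change?

Tutor: Two bonds change here: N8-C9 forms and C9-Br6 breaks. Let us read the structures before we look at any energy. The substrate has a six-membered ring with two neighbouring nitrogens and four carbons. N8 is one of these nitrogens. The other nitrogen is bonded to N8 and to the ring carbon that bears the saturated nitrogen ring. On the other partner, C9 is a methylene carbon bonded to Br6 and to a benzene ring, with fluorine at the opposite ring position. In the product, N8 carries a formal positive charge and Br6 stands apart as bromide.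

The step is a displacement of halide from an alkyl halide by the ring nitrogen of a pyridine-type heteroarene.

This gives us some clear questions. How close are N8 and C9 at the transition state, and how far has C9-Br6 stretched? What bond orders go with those distances? Which partner gives electrons? How large is the barrier?

For comparison, the two outer pictures have C9-Br6 of length 1.96 Å at the path's reactant end and an N8-C9 distance of 1.49 Å at the path's product end. Between these pictures, the computed saddle point has an N8-C9 separation of 1.95 Å and C9-Br6 at 2.60 Å in the transition structure.

A word on terms: charges and Wiberg bond orders are from GFN2-xTB. The forming and breaking bonds carry an N8-C9 bond order of 0.37 in the transition structure and a C9-Br6 bond order of 0.41.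

Now for the electrons. The substrate has given up charge at the transition state, and the fluorobenzyl bromide has taken up charge at the transition state.

That leaves the height, and one convention applies to it: energies are gas-phase free energy (Grimme's treatment of low modes, 1 atm and 298 K), measured from the partners' complex, unless noted.

The neural network potential OrbMol v2 produced structures and energies.

For this step, the calculation shows a barrier of 27.3 kcal/mol. The barrier comes from a single initial conformer. The potential was fitted to ωB97M-V/def2-TZVPD.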